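`N#Cc1cccc([C:2]#[N+:3][O-:6])c1.C[C:7]#[CH:8]>>C[c:7]1[o:6][n:3][c:2](-c2cccc(C#N)c2)[cH:8]1`

`N#Cc1cccc([C:2]#[N+:3][O-:6])c1.CO[C:7]#[CH:8]>>CO[c:7]1[o:6][n:3][c:2](-c2cccc(C#N)c2)[cH:8]1`

The pair shown is made of two reactions of a single class: each time, from left to right as drawn, a 1,3-dipolar cycloaddition of a nitrile oxide to an alkyne.

Same in both members: the nitrile oxide on the left-hand side. C2 is triple-bonded to N3, N3 carries a positive formal charge and is bonded to O6, and O6 carries a negative one. C2 also holds a benzene ring with a cyano group meta to it. Its partner on the left-hand side is an alkyne with the triple bond C8-C7 and a hydrogen on C8.

The right-hand side is one molecule with a five-membered ring. Its ring atoms, in order, are O6, N3, C2, C8 and C7, and C7 is bonded back to O6.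

Two bonds form, the same two in both members: C2-C8 and O6-C7. No bond is gone from the drawing. C2-N3 and C8-C7 are drawn triple on the left-hand side and are ring bonds on the right-hand side. The formal charges on N3 and O6 are absent from the right-hand side.

Now the one change. The methyl member has a methyl group on C7; the methoxy member has a methoxy group there, joined through its oxygen. On both sides, the varied group sits directly on an atom whose bonds change: on the left-hand side on the alkyne carbon C7, on the right-hand side on the ring carbon C7, between O6 and C8. In the right-hand molecule of the methoxy member, C7 holds two oxygens, O6 and the one of the group.

The level B3LYP-D3(BJ)/def2-SVP and electronic energy are common to the four reaction energies; reactants and products keep their gas-phase structures, and the solvent model is applied to these in a single-point calculation; for both members the reaction energy is taken between the separate, relaxed molecules of the two sides, right-hand side less left-hand side; lower means further towards the negative; at 1.0 kcal/mol or less apart, two reaction energies are too close to call.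

The methyl member has a reaction energy of -83.4 kcal/mol in the gas phase, the methoxy member one of -92.1 kcal/mol: a difference of 8.7 kcal/mol, and the methoxy member lies lower.

In a conductor-like polarizable continuum model of toluene the methyl member shows a reaction energy of -82.3 kcal/mol, the methoxy member one of -90.7 kcal/mol: a difference of 8.4 kcal/mol, and the methoxy member lies lower.

The difference, the methoxy member's reaction energy less the methyl member's, is what a formal exchange would cost or give: the methoxy member's reaction forwards together with the methyl member's backwards.

The step from the gas phase to the conductor-like model of toluene changes the reaction energy of the methyl member by +1.1 kcal/mol and that of the methoxy member by +1.4 kcal/mol; the difference between the two changes by 0.3 kcal/mol, from -8.7 kcal/mol to -8.4 kcal/mol.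

For this class the count runs over 245 pairs, which draw on 172 reactions: the median shift of a reaction energy is 1.2 kcal/mol in size, the median change of a difference 0.2 kcal/mol; eight in ten differences change by 0.4 kcal/mol or less; of 156 pairs with a lower member in the gas phase, that member is still the lower in the conductor-like model of toluene in 147, the other one in none, and the call is too close in 9; the pairs counted for the class include this pair.

If a further pair from the class is to be judged, estimate the difference in the conductor-like model of toluene by the one in the gas phase; eight times out of ten the two lie within 0.4 kcal/mol; the ranking is kept in 147 of 156 ranked pairs; a difference changes by 0.2 kcal/mol in the median, a reaction energy on its own shifts by 1.2 kcal/mol: at least twice as much; agreement between the two settings is counted; the accuracy of the continuum model is a separate matter.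

For this pair the rule is off by 0.3 kcal/mol, a miss within the 0.4 kcal/mol that covers eight pairs in ten; the ranking is the same both times: the methoxy member lies lower in the gas phase and in the conductor-like model of toluene.

How often such an estimate holds was counted on some computed cases of the class; for further cases it may hold less often.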